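Notes to self on this step, starting from the drawing: `C[C:2]#[N+:3][CH-:5]/[CH:4]=[C:6](/c1ccccc1)[CH3:7]>>C/[CH:2]=[N:3]/[CH:5]=[CH:4]\[C:6](c1ccccc1)=[CH2:7]`. C2 is the nitrile carbon; it carries a methyl group and is bonded to N3. C7 is a methyl carbon on C6, and C6 also carries the phenyl ring. Between N3 and C6 sit C5 and C4: C5 bears the formal negative charge, N3 the formal positive one, and C4 is the vinyl carbon joined to C6 by the double bond. The step drawn here, read from left to right, is a [1,6] shift of hydrogen from a methyl group, cis to the dipole on the far carbon of the vinyl group, to the nitrile carbon of a C-vinyl nitrile ylide, giving a 2-azatriene.

H7 is the atom that moves: H7-C2 forms and H7-C7 breaks. The drawing also moves the double bonds along the chain: C7-C6 rises to a double bond, C6-C4 drops to a single bond, C4-C5 rises to a double bond, and C2-N3 drops from a triple to a double bond.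

One convention for these notes: the charges are IAO charges and the bond orders are of Wiberg's kind, in the IAO basis, at B3LYP-D3(BJ)/def2-SVP. Where does H7 stand at the saddle point, and how far has each of its two bonds come? The optimised structure has 1.44 Å for H7-C2 and 1.29 Å for H7-C7 at the transition state. Its bond orders for the same pair are an H7-C2 bond order of 0.38 and an H7-C7 bond order of 0.55. H7-C2 stands at 41% of its change in bond order, and H7-C7 stands at 42% of its change in bond order. At the transition state, H7-C7 and H7-C2 are about equally far along, with a synchronicity of 0.98 at the transition state. Placing the structure between the two ends of the path: this is a central transition state, and the path runs in one stage.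

What about the chain between C7 and C2 at that same point? The saddle point carries a C7-C6 bond order of 1.23 at the transition state, a C6-C4 bond order of 1.46 and a C4-C5 bond order of 1.35. Next to C5 there is an N3-C5 bond order of 1.39.

Does the moving hydrogen change its charge on the way? The calculation has H7 with a charge of 0.13 e at the reactant end of the path and H7 with a charge of 0.12 e at the transition state.

How high is the climb to this point, and where does the step end? Energies are given in electronic energy at ωB97M-V/def2-TZVP//B3LYP-D3(BJ)/def2-SVP in the gas phase and a barrier is counted from the reactant at its lowest located minimum, unless something else is named. The climb comes out as a barrier of 13.9 kcal/mol above the reactant at its lowest located minimum, in electronic energy at ωB97M-V/def2-TZVP//B3LYP-D3(BJ)/def2-SVP in the gas phase. The step ends with a -25.9 kcal/mol reaction energy between the reactant and the product, each at its lowest located minimum, in electronic energy at ωB97M-V/def2-TZVP//B3LYP-D3(BJ)/def2-SVP in the gas phase.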